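Reading `C[C@H:7]1[S:9][CH:6]=[C:1]1c1ccc(C(F)(F)F)cc1>>C/[CH:7]=[C:1](\c1ccc(C(F)(F)F)cc1)[CH:6]=[S:9]` from the groups inward, C7 carries a methyl group and a hydrogen and is the one stereocentre, drawn as a single enantiomer. C1 carries a phenyl ring with a trifluoromethyl group para to the point of attachment, and C6 carries a hydrogen. S9 has no substituent and stands between C7 and C6 in a four-membered ring that C1 completes, bonded to both C6 and C7. The step drawn here, read from left to right, is a four-electron ring opening of a 2H-thiete.

The ring holds one double bond, C6-C1, and S9 is bonded to one saturated carbon, C7, and to one alkene carbon, C6. S9-C7 is the bond that breaks, and the four-membered ring is lost with it. S9-C6 rises to a double bond, C1-C7 rises to a double bond, and C6-C1 drops to a single bond. What is new in the product is an open chain with two double bonds: C6 now bears a terminal sulfur as a thioaldehyde group, and C7 is an alkene carbon with its methyl group and hydrogen. C1 bears the aryl ring and joins the two double bonds through C6-C1. The drawing places the methyl group and the aryl ring cis across C1-C7.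

Both barriers are electronic energies in the gas phase, counted from the reactant at its lowest located minimum, on geometries from B3LYP-D3(BJ)/def2-SVP. This step's barrier reads 22.5 kcal/mol at B3LYP-D3(BJ)/def2-SVP and 28.2 kcal/mol at ωB97M-V/def2-TZVP, a move by +5.7 kcal/mol. In its class the 106 steps computed alike have a median move of +6.3 kcal/mol; eight of ten are found in the span from +5.5 kcal/mol to +7.8 kcal/mol: this step lies inside that span. For a next step of this class computed alike: add the class's median to the barrier at B3LYP-D3(BJ)/def2-SVP and allow for 1.5 kcal/mol: in eight of ten or more of these steps the sum lay that near the barrier at ωB97M-V/def2-TZVP. Left as it stands, this step's 22.5 kcal/mol at B3LYP-D3(BJ)/def2-SVP lies 5.7 kcal/mol from its barrier at ωB97M-V/def2-TZVP; the sum with the median is 28.8 kcal/mol, 0.6 kcal/mol the distance left: within the allowance. This step belongs to the 106 steps counted.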